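The drawing of the step lay open to the forecaster: `Clc1ccc([N:6]=[N+:3]=[N-:1])cc1.Cl[C:2]#[CH:9]>>Clc1ccc(-[n:6]2[n:3][n:1][cH:9][c:2]2Cl)cc1`. The bonds that change lay open too, along with the level and the medium. Every number of the calculation stayed hidden from it.

The step drawn here, read from left to right, is a 1,3-dipolar cycloaddition of an azide to an alkyne. Partner A is `[N-:1]=[N+:3]=[N:6]c1ccc(Cl)cc1`, which bears N1, N3 and N6, and partner B is `[CH:9]#[C:2]Cl`, which bears C2 and C9. The chlorinated aryl ring stands on N6, C2 carries a chlorine atom, and C9 carries a hydrogen. N6-C2 and N1-C9 are the two bonds that form. The ring of the product has five members.

What should the saddle point look like from the drawing alone? The forecaster reasoned that N1 carried the larger share of the frontier density of the dipole. The forecaster thought that C9 would be the open end of the alkyne, and that chlorine would stand in the way at C2. It concluded that N1-C9 should be clearly the shorter distance at the transition state, and that N6-C2 should be the longer. The forecaster judged that both distances would still be far from their final values, and that the transition state would be central.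

What barrier should go with that picture? The forecaster reasoned that the azide would have to bend and the alkyne to distort before the orbitals overlapped well. It thought that neither chlorine would strongly activate the pair. A further cost was expected from setting chlorine beside the aryl group, and another from organizing the partners out of their complex. From these costs the forecaster inferred a figure for the barrier.

Now the calculation, and first the course of the path. The path runs in one stage.

How far apart do the reacting atoms stand at the saddle point? The optimised structure has N6-C2 measuring 2.25 Å at the transition state, and the forecast of 2.35 Å for N6-C2 proved 0.10 Å too long, which counts as a hit. For the other new bond, the computed geometry has N1-C9 measuring 2.15 Å, and the forecast of 2.15 Å for N1-C9 proved exactly right, which counts as a hit. N6-C2 at the transition state, 2.25 Å, is longer than N1-C9, 2.15 Å. The closed ring then has N6-C2 measuring 1.37 Å at the product end of the path and N1-C9 measuring 1.36 Å.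

How far has the bonding come by that point? By bond order is meant the Wiberg bond order in the IAO basis, by charge the IAO charge, at B3LYP-D3(BJ)/def2-SVP. The new bonds show an N6-C2 bond order of 0.24 at the transition state and an N1-C9 bond order of 0.31. The azide chain and the alkyne show an N6-N3 bond order of 1.42, an N3-N1 bond order of 2.13 and a C2-C9 bond order of 2.50. In terms of progress, N6-C2 has covered 20% of the way to its product bond order, and N1-C9 has covered 23% of the way to its product bond order. At the transition state, N1-C9 and N6-C2 are about equally far along. The two forming bonds have made 21% of their change in bond order on average at the transition state. The blind forecast that the transition state would be central does not hold: this is an early transition state.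

Which pairing of frontier orbitals stands closer? The two partners offer two such pairings. The gap from the HOMO of partner A to the LUMO of partner B at B3LYP-D3(BJ)/def2-SVP, 7.3 eV, is larger than the gap from the HOMO of partner B to the LUMO of partner A at B3LYP-D3(BJ)/def2-SVP, 6.2 eV.

What does it cost to bring the partners into this geometry? The setting, unless another is named: free energy (low modes after Grimme, 1 M), ωB97M-V/def2-TZVP//B3LYP-D3(BJ)/def2-SVP, the gas phase, with a barrier measured from the complex of the two partners. The electronic distortion energy of partner A at B3LYP-D3(BJ)/def2-SVP in the gas phase, 17.8 kcal/mol, is larger than that of partner B, 9.6 kcal/mol. The interaction between the two distorted partners then enters the balance. The 17.8 kcal/mol of electronic energy to distort partner A, the 9.6 kcal/mol of electronic energy to distort partner B and the electronic interaction energy of -13.3 kcal/mol between them add up to the barrier of 14.1 kcal/mol in electronic energy above the separated molecules at B3LYP-D3(BJ)/def2-SVP in the gas phase.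

How much energy separates the two ends of the path? The calculation gives a -63.5 kcal/mol reaction energy in free energy (low modes after Grimme, 1 M) between the minima at the two ends of the path at ωB97M-V/def2-TZVP//B3LYP-D3(BJ)/def2-SVP in the gas phase.

What remains is the height of the climb out of the complex. The climb comes out as a 25.5 kcal/mol barrier in free energy (low modes after Grimme, 1 M) above the complex of the two partners at ωB97M-V/def2-TZVP//B3LYP-D3(BJ)/def2-SVP in the gas phase. The blind forecast of 28.0 kcal/mol for the barrier in free energy (low modes after Grimme, 1 M) above the complex of the two partners at ωB97M-V/def2-TZVP//B3LYP-D3(BJ)/def2-SVP in the gas phase proved 2.5 kcal/mol too high.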